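Look at the reacting atoms in `[H]/[C-:2]=[N+:1](\N)C=O.[CH4:6]>>N[N:1](C=O)[CH2:2][CH3:6]` and start with what sits on them. C2 carries one hydrogen and a formal negative charge, and a double bond joins it to N1. N1 carries the formal positive charge, and besides C2 it bears an amino group and a formyl group. The partner, `[CH4:6]`, is methane: C6 with four hydrogens, one of them named H6. Steps of two public data sets, computed anew, with the same pattern of forming, breaking and order-changing bonds between the same elements make up its class.

How many bonds change in this step? Four: two form, one breaks, and one changes its order. Where do these changes meet? At C2, which has a part in three of the four. Start with methane. The C6-H6 bond breaks, so C6 and H6 part from each other. Both of them end up on C2: the C2-H6 bond forms and the C2-C6 bond forms, in the same step. And what of the double bond at the other side of C2? C2-N1 drops to a single bond, and the formal charges on C2 and N1 are gone as drawn. The amino group and the formyl group stay on N1, and their bonds are absent from the list of changes.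

What is new in the product, `[CH3:6][CH2:2][N:1](N)C=O`? N1 now bears an ethyl group. C2 is its methylene end, with two hydrogens, the former H6 among them, and C6 is its methyl group, left with three hydrogens.

Gas phase, electronic energies, barriers from the separated molecules; the geometries come from B3LYP-D3(BJ)/def2-SVP. At M06-2X/def2-TZVP this step's barrier is 21.6 kcal/mol, at ωB97M-V/def2-TZVP 22.5 kcal/mol: a move by +0.9 kcal/mol. Of its class 48 steps are computed alike: for them that move has a median of +1.0 kcal/mol, and eight of ten lie between +0.1 kcal/mol and +1.9 kcal/mol: this step lies inside that span. The barrier at M06-2X/def2-TZVP with the class's median added came within 0.9 kcal/mol of the barrier at ωB97M-V/def2-TZVP in eight of ten or more of these steps: allow for as much on a next step of the class. For this step the sum is 22.6 kcal/mol and the barrier at ωB97M-V/def2-TZVP 22.5 kcal/mol: 0.1 kcal/mol apart, within the allowance; taken as it is, the barrier at M06-2X/def2-TZVP misses that at ωB97M-V/def2-TZVP by 0.9 kcal/mol; this step is itself among the 48 steps counted.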